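`C1CCC([C@@H:2]([CH:5]=[CH2:7])[S:1][C:8]#[N:9])C1`

Student: If I swap the cyclopentyl group for a tert-butyl group in this rearrangement, what happens to the step?

Tutor: How much does one group on C2 alter the barrier, and what at the transition state alters with it? Let us begin from the drawings. The cyclopentyl member is `C1CCC([C@@H:2]([CH:5]=[CH2:7])[S:1][C:8]#[N:9])C1>>C1CCC(/[CH:2]=[CH:5]\[CH2:7][N:9]=[C:8]=[S:1])C1`, and the tert-butyl member is `CC(C)(C)[C@@H:2]([CH:5]=[CH2:7])[S:1][C:8]#[N:9]>>CC(C)(C)/[CH:2]=[CH:5]\[CH2:7][N:9]=[C:8]=[S:1]`.

Read the labels of the cyclopentyl member slowly. C2 carries the group and is also bonded to S1 and C5. C5 is double-bonded to C7. S1 is joined to C8, and C8 is triple-bonded to N9. Now look across the arrow: N9 is bonded to C7, and S1 has left C2. Two things are drawn, then: S1-C2 breaks and N9-C7 forms, in the same step, with the reacting atoms forming a ring of six atoms at the transition state. Along the path C2-C5 and S1-C8 rise to double bonds, C5-C7 drops to a single bond and C8-N9 drops to a double bond.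

Where does the change sit? Directly on a reacting atom: C2 is the carbon that loses its bond to S1. C7, where the new bond closes, is two bonds away from C2. That leaves several open questions. Does the barrier move at all? Does the bond at C2 respond? Does the distant end of the ring respond too?

Take the energies now. Unless something else is named, an energy here is an electronic energy at ωB97M-V/def2-TZVP on geometries from B3LYP-D3(BJ)/def2-SVP in the gas phase, and a barrier is counted from the reactant at its lowest located minimum. In the calculation, from the cyclopentyl member to the tert-butyl member the barrier in electronic energy above the reactant at its lowest located minimum at ωB97M-V/def2-TZVP//B3LYP-D3(BJ)/def2-SVP in the gas phase goes up by 2.1 kcal/mol, from 26.6 kcal/mol to 28.7 kcal/mol.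

Next, look inside each transition state. The bond orders are of Wiberg's kind, in the IAO basis and the charges are IAO charges, at B3LYP-D3(BJ)/def2-SVP. The bond to ask about at the outset is S1-C2, on the carbon that carries the group, and its partner is N9-C7. Which of the two has come further in each member? S1-C2 is further along than N9-C7 at the transition state of the cyclopentyl member, and at the transition state of the tert-butyl member, N9-C7 is less advanced than S1-C2.

How long are these two bonds, and what charge sits on S1, N9, C2 and C7? In the calculation, the two members are about the same in the N9-C7 distance, the S1-C2 distance, the charge on N9, the charge on S1, the charge on C2 and the charge on C7, all at the transition state.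

Where does the saddle point lie on the path? Here, the transition state is central in both members.

And where does each member end up? For the two products, the reaction energy in electronic energy between the separate, relaxed molecules of the two sides at ωB97M-V/def2-TZVP//B3LYP-D3(BJ)/def2-SVP in the gas phase for the cyclopentyl member, -3.2 kcal/mol, is lower than that for the tert-butyl member, -1.6 kcal/mol.

A final look, with the method that supplied the geometries: the barrier in electronic energy above the reactant at its lowest located minimum at B3LYP-D3(BJ)/def2-SVP in the gas phase for the cyclopentyl member, 17.5 kcal/mol, is lower than that for the tert-butyl member, 19.3 kcal/mol.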